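In `C[C:12]1=[CH:7][CH2:11][CH2:3][CH:9]=[C:4]1F.N#C/[CH:13]=[CH:5]\C#N>>C[c:12]1[cH:7][cH:11][cH:3][cH:9][c:4]1F.N#C[CH2:13][CH2:5]C#N`, the bonds to be made are H11-C13 and H3-C5, and the bonds to be broken are H11-C11 and C3-H3. As drawn, from left to right, this step is a transfer of two hydrogens from a dihydroarene to an alkene, drawn as one step. The ring molecule `C[C:12]1=[CH:7][CH2:11][CH2:3][CH:9]=[C:4]1F` is a six-membered carbocycle with a methyl group on C12 and fluorine on the neighbouring C4. C12-C7 and C9-C4 are its two drawn double bonds. C11 and C3 are the two adjacent methylene carbons of this ring, each bearing two hydrogens, and H11 stands on C11 and H3 on C3. The alkene `N#C/[CH:13]=[CH:5]\C#N` is drawn cis about C13-C5, with one cyano group and one hydrogen on each of C13 and C5. C13-C5 drops to a single bond. C11-C3, C11-C7 and C3-C9 gain double-bond character, while C12-C7 and C9-C4 give up their drawn double bonds to the ring of the product. What is new in the products is the benzene ring of `C[c:12]1[cH:7][cH:11][cH:3][cH:9][c:4]1F`, where C11 and C3 each bear one hydrogen, and the saturated two-carbon link of `N#C[CH2:13][CH2:5]C#N`, where C13 and C5 each bear two hydrogens beside the cyano group. One level throughout, B3LYP-D3(BJ)/def2-SVP, geometries and harmonic frequencies included; 298.15 K, ideal gases at 1 atm each; in this class two molecules meet at the saddle point; each barrier is taken from the separated molecules. Three terms lead from the electronic barrier to the free energy of activation: zero-point energy, thermal enthalpy, and minus the temperature times the entropy, each as a change. This step's correction, +8.5 kcal/mol, is the barrier in free energy, 28.8 kcal/mol, less the electronic barrier, 20.3 kcal/mol. At the saddle point the two partners travel and tumble as one body; the free motion that is lost shows in the entropy term, +12.2 kcal/mol by itself. The class is counted over 50 steps: their median correction is +8.7 kcal/mol, and four in five of them fall between +8.4 kcal/mol and +9.8 kcal/mol; the step told here lies inside that range. Add 8.7 kcal/mol to a further step's electronic barrier to estimate its barrier in free energy; of the class's counted steps at least four in five lay within the margin, 1.1 kcal/mol. Applied here the rule yields 29.0 kcal/mol, the calculation 28.8 kcal/mol; that leaves 0.2 kcal/mol, which is inside the margin. On the same geometries the more reliable ωB97M-V/def2-TZVP gives this step an electronic barrier of 31.0 kcal/mol.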